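`C1CCC([C@@H:3]([CH:8]=[CH2:4])[S:2][C:1]#[N:6])C1>>C1CCC(/[CH:3]=[CH:8]\[CH2:4][N:6]=[C:1]=[S:2])C1`

`COc1ccc([C@H:3]([CH:8]=[CH2:4])[S:2][C:1]#[N:6])cc1>>COc1ccc(/[CH:3]=[CH:8]\[CH2:4][N:6]=[C:1]=[S:2])cc1`

Each of the two reactions drawn here, read from left to right, is a [3,3]-sigmatropic rearrangement of an allylic cyanate or thiocyanate to an isocyanate or isothiocyanate.

The cyclopentyl member and the 4-methoxyphenyl member share one reacting frame. Each starting molecule is an allylic thiocyanate. C3 carries one hydrogen, the sulfur S2 and a vinyl group made of C8 and the terminal methylene carbon C4. S2 in turn carries the cyano group, with C1 triple-bonded to the nitrogen N6. In both reactions N6-C4 forms and S2-C3 breaks. In the same step C3-C8 rises to a double bond, C8-C4 drops to a single bond, C1-S2 rises to a double bond and N6-C1 drops to a double bond.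

The one group that is changed is the group on C3. In the cyclopentyl member it is a saturated ring of five carbons, attached through one ring carbon. In the 4-methoxyphenyl member it is a benzene ring with a methoxy group opposite the point of attachment. Each group is bonded directly to C3, the carbon at which S2-C3 breaks, so it sits on a reacting atom. Each product is an allylic isothiocyanate, drawn with Z geometry at the new alkene, and the varied group stands on the alkene carbon C3.

The numbers compared are electronic energies in the gas phase; the two barriers have one kind of zero: the reactant at its lowest located minimum; gaps of 1.0 kcal/mol or less are left uncalled; both levels are asked on one set of geometries, optimised at B3LYP-D3(BJ)/def2-SVP.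

At B3LYP-D3(BJ)/def2-SVP the calculation gives 17.5 kcal/mol for the cyclopentyl member and 15.2 kcal/mol for the 4-methoxyphenyl member; the 4-methoxyphenyl member's is the lower by 2.3 kcal/mol.

The barriers at ωB97M-V/def2-TZVP are 26.6 kcal/mol for the cyclopentyl member and 26.0 kcal/mol for the 4-methoxyphenyl member; with 0.6 kcal/mol between the two, the barriers are too close to call.

The change from B3LYP-D3(BJ)/def2-SVP to ωB97M-V/def2-TZVP moves the cyclopentyl member's barrier by +9.1 kcal/mol and the 4-methoxyphenyl member's by +10.8 kcal/mol; with its sign, as the 4-methoxyphenyl member's barrier less the cyclopentyl member's, the gap reads -2.3 kcal/mol and then -0.6 kcal/mol: a move of 1.7 kcal/mol.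

Taking the counted pairs of the class together, 206 pairs of 148 reactions, the sizes of the moves have these medians: 5.0 kcal/mol for a barrier, 0.7 kcal/mol for a gap; for eight of ten gaps the move is 1.5 kcal/mol or less; counted over the 141 pairs whose gap is called at B3LYP-D3(BJ)/def2-SVP: the same order at ωB97M-V/def2-TZVP in 126, the other order in none, too close to call in 15; this pair is among those counted.

For a further pair of this class, what the gap is at B3LYP-D3(BJ)/def2-SVP serves as the estimate at ωB97M-V/def2-TZVP, and 1.5 kcal/mol is what eight of ten keep within; the barriers themselves move at least twice as far: 5.0 kcal/mol in the median against 0.7 kcal/mol; these numbers are on the change of level alone, not on how true either level is.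

The gap of this pair moves by 1.7 kcal/mol, which lies beyond the 1.5 kcal/mol of eight in ten; and the order that is called at B3LYP-D3(BJ)/def2-SVP cannot be called at ωB97M-V/def2-TZVP.

How often such an estimate holds was counted on some computed cases of the class; for further cases it may hold less often.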